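The forecaster could see the structures and the bonds that change, and it knew the level, the medium and what was asked. It could see no number of the calculation: no energy, no length, no bond order. What it had in front of it was this reaction: `C[c:8]1[n:9][n:5][n:6](-c2ccccc2C(F)F)[n:2]1>>C[C:8]#[N+:2][N-:6]c1ccccc1C(F)F.[N:9]#[N:5]`.

What does the drawing hold? The reactant has a five-membered ring of one carbon and four nitrogens. C8 carries the methyl group. N6 carries a benzene ring, and that benzene ring bears a difluoromethyl group next to the point of attachment. Between C8 and N6 lie N9 and N5 on one side and N2 on the other. Two ring bonds break, C8-N9 and N6-N5. N9 and N5 leave as a molecule of dinitrogen, while C8, N2 and N6 stay joined as an open chain that keeps both substituents.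

The step drawn here, read from left to right, is a loss of dinitrogen from a 2-substituted tetrazole to a nitrile imine.

How high should this step climb? The forecaster reasoned that the ring would be costly to open and that the nitrile imine would lie high in energy. It expected a strongly endothermic step, and it guessed a barrier to match.

What should the transition state look like? The forecaster reasoned that an uphill step should give a transition state resembling the products, and it concluded that the transition state would be late. Both breaking bonds should stretch well beyond their ring values. The forecaster judged the nitrogen-nitrogen bond the weaker of the two, and it expected N6-N5 to be longer than C8-N9 at the transition state.

How high does the calculation put the step? Here the level is PBE0-D3(BJ)/def2-TZVP//B3LYP-D3(BJ)/def2-SVP in the gas phase, energies are told in electronic energy and a barrier is measured from the reactant at its lowest located minimum, save where something else is named. The calculation finds a 22.9 kcal/mol reaction energy at PBE0-D3(BJ)/def2-TZVP//B3LYP-D3(BJ)/def2-SVP in the gas phase, in electronic energy, between the separate, relaxed molecules of the two sides. The step itself carries a barrier of 44.7 kcal/mol at PBE0-D3(BJ)/def2-TZVP//B3LYP-D3(BJ)/def2-SVP in the gas phase, in electronic energy, above the reactant at its lowest located minimum. The blind forecast of 42.0 kcal/mol for the barrier in electronic energy above the reactant at its lowest located minimum at PBE0-D3(BJ)/def2-TZVP//B3LYP-D3(BJ)/def2-SVP in the gas phase proved 2.7 kcal/mol too low.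

What kind of path lies under that barrier? The path has a single stage.

How far have the breaking bonds stretched at the top of that path? Take the carbon-nitrogen ring bond: the optimised structures have C8-N9 at 1.36 Å at the reactant end of the path and C8-N9 at 1.76 Å at the transition state. The forecast of 1.92 Å for C8-N9 proved 0.16 Å too long.

The nitrogen-nitrogen ring bond comes next, with N6-N5 at 1.34 Å at the reactant end of the path and N6-N5 at 2.19 Å at the transition state. The forecast of 2.08 Å for N6-N5 proved 0.11 Å too short, which counts as a hit.

Where do the electrons stand meanwhile? That question needs a scale. Bond orders are Wiberg bond orders in the IAO basis and charges are IAO charges, at B3LYP-D3(BJ)/def2-SVP. The atom that keeps the aryl group comes with N6 with a charge of 0.14 e at the reactant end of the path and N6 with a charge of -0.18 e at the transition state. The ring carbon stands with C8 with a charge of 0.19 e at the reactant end of the path and C8 with a charge of 0.15 e at the transition state. Of the two atoms that leave, one has N9 with a charge of -0.21 e at the reactant end of the path and N9 with a charge of -0.05 e at the transition state. The other has N5 with a charge of -0.10 e at the reactant end of the path and N5 with a charge of -0.04 e at the transition state.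

What remains of the old bonds, and what is there of the new ones? The breaking bonds appear as C8-N9 with a bond order of 0.56 and N6-N5 with a bond order of 0.31. C8-N2 and N5-N9 are both drawn as triple bonds in the products. The computed structure has C8-N2 with a bond order of 1.91 at the transition state and N5-N9 with a bond order of 2.50.

Which bond moves first along the path? Along the path N6-N5 changes before C8-N9.

How much of the journey lies behind each breaking bond at the saddle point? C8-N9 has covered 58% of the way to its product bond order at the transition state, and N6-N5 has covered 76% of the way to its product bond order. The two breaking bonds have made 67% of their change in bond order on average. The blind forecast that the transition state would be late holds: the transition state is late. On the same geometries the more reliable ωB97M-V/def2-TZVP gives this step a reaction energy of +18.9 kcal/mol.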